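`CC(=O)OCc1cc[n:4][c:2]([N:5]=[N+:1]=[N-:9])c1`

N4-N9 is the bond to make: one new bond, and no bond on the drawing breaks. In the same step C2-N5 gains double-bond character.

Now the atoms, for my own reference. The reactant is `CC(=O)OCc1ccnc(N=[N+]=[N-])c1`, with labels `CC(=O)OCc1cc[n:4][c:2]([N:5]=[N+:1]=[N-:9])c1`. It is a pyridine with two substituents. N4 is the ring nitrogen. C2 is the ring carbon bonded to it, and C2 carries the azide. Along the azide chain the order is N5, bonded to C2, then N1 in the middle, then N9 at the end. As drawn, N1 has the formal plus charge and N9 the formal minus. So the two atoms that get joined are the far end of the azide and the ring nitrogen right beside the azide-bearing carbon. The other ring neighbours of N4 and C2 are plain ring carbons with one hydrogen each.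

The second substituent is an acetoxymethyl group: a methylene on the ring, then an oxygen, then the acetyl carbonyl. Its ring carbon lies para to N4 and meta to C2, with one ring carbon between it and C2. No bond in that group changes.

The product is `CC(=O)OCc1cc[n:4]2[n:9][n:1][n:5][c:2]2c1`. It has two rings sharing an edge: the original six-membered ring and a new five-membered ring of four nitrogens and one carbon. N4 and C2 are the two shared atoms, and N5, N1 and N9 fill out the rest of the new ring, still linked in that order. The drawn product carries no formal charges. The acetoxymethyl group stays on the same carbon of the six-membered ring. The whole change is `CC(=O)OCc1cc[n:4][c:2]([N:5]=[N+:1]=[N-:9])c1>>CC(=O)OCc1cc[n:4]2[c:2](c1)[n:5][n:1][n:9]2`.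

For this reaction's class there is a card, counted over 57 reactions that we computed ourselves; as drawn, each is an azide-tetrazole ring closure, and each has a path that joins its two ends; all of them start from a 2-azidopyridine with a group at position 4. A barrier counts from the minimum at the reactant end of the path; all energies are electronic, at ωB97M-V/def2-TZVP//B3LYP-D3(BJ)/def2-SVP in the gas phase. From 19.7 kcal/mol to 20.4 kcal/mol run the middle eight tenths of the card's barriers; the median of all is 20.1 kcal/mol. Tried on its own members, each left out in turn, the median of the others misses the calculated barrier by 0.2 kcal/mol on the mean; 100% of these estimates lie within two kcal/mol. This reaction's own estimate, made without it, is 20.1 kcal/mol. Calculated, the barrier is 20.0 kcal/mol. That lies inside the span of the card's middle eight tenths. The estimate came out 0.1 kcal/mol too high, a miss about as large as the card's mean error of 0.2 kcal/mol. At the saddle point, for N4-N9 eight of ten of the card's reactions have 1.97 Å to 1.99 Å, the card estimates 1.98 Å, and the calculation gives 1.98 Å. As judged by how far its bonds have changed, the saddle point is early.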